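The question is which bonds change in `[CH:2]#[N+:3][NH-:6].COC[C:1]#[CH:4]>>COC[c:1]1[nH:6][n:3][cH:2][cH:4]1`, and what barrier two kinds of calculation give for that step.

Hydrogen is all that sits on the ends of the three-atom chain: one on C2 and one on N6, with N3 in the middle bearing none. C2 is joined to N3 by a triple bond, N3 carries the formal positive charge and N6 the formal negative charge, and N3-N6 is drawn single. The alkyne is unsymmetrical: C1 bears a methoxymethyl group, while C4 at the end of the chain bears one hydrogen. The methylene of that group sits next to C1, and the ether oxygen lies beyond it, outside the reacting atoms. The step drawn here, read from left to right, is a 1,3-dipolar cycloaddition of a nitrile imine to an alkyne.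

Two bonds form, and each joins one molecule to the other. C2-C4 is the new carbon-carbon bond, between the hydrogen-bearing carbon of the chain and the hydrogen-bearing end of the alkyne. N6-C1 is the new carbon-nitrogen bond, between the negatively charged nitrogen and the carbon that bears the methoxymethyl group. Each of the two triple bonds, C2-N3 and C4-C1, becomes a ring bond. At the saddle point, C2, C4, C1, N6 and N3 form a ring of five atoms.

The product is a pyrazole: a new five-membered ring of three carbons and two adjacent nitrogens, with the formal charges gone. In it C1 bears the methoxymethyl group, N6, C2 and C4 each keep their hydrogen, and N3 bears none.

Counted from the separated molecules: electronic energies, gas phase, geometries from B3LYP-D3(BJ)/def2-SVP throughout. -4.5 kcal/mol: by so much this step's barrier moves from B3LYP/def2-SVP, 8.9 kcal/mol, to B3LYP-D3(BJ)/def2-SVP, 4.4 kcal/mol. In its class, 103 steps computed alike, the same change comes to -5.8 kcal/mol in the median and to between -7.5 kcal/mol and -4.8 kcal/mol in eight of ten: this step lies over the upper end of that span. A next step of this class computed alike: its barrier at B3LYP/def2-SVP plus the class's median, give or take 1.7 kcal/mol, is what to expect at B3LYP-D3(BJ)/def2-SVP: it held in eight of ten or more of these steps. On this step itself 8.9 kcal/mol with the median added gives 3.1 kcal/mol, 1.3 kcal/mol from the 4.4 kcal/mol at B3LYP-D3(BJ)/def2-SVP: within that allowance; that allowance is the span's longer side: a step can lie beyond the nearer end of the span and within the allowance; without the median added the miss is 4.5 kcal/mol; this step is itself among the 103 steps counted.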